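Start with the groups in `c1cc([C:6](=[CH2:5])/[CH:4]=[CH:8]\[CH3:1])ccn1>>c1cc(/[C:6]([CH3:5])=[CH:4]/[CH:8]=[CH2:1])ccn1`. A pyridine ring, six atoms with one nitrogen, sits on C6, joined through the ring carbon opposite the nitrogen. C6 also carries a methylene end, C5, through a double bond, and it carries C4 through a single bond. C4 is double-bonded to C8, and C8 bears a methyl group, C1. Read along the chain, that makes five carbons in the order C5, C6, C4, C8, C1, with two double bonds separated by one single bond. The methyl end is the one saturated carbon of the chain. As drawn, C6 and C1 stand on the same side of the double bond between C4 and C8.

Now read the other side of the arrow. C5 has become a methyl group and C1 a methylene end, and the double bonds run from C4 to C6 and from C8 to C1. So one hydrogen, H1, has left C1 and landed on C5, the other end of the chain. The five carbons stay joined in the same order, and no bond between two carbons forms or breaks: the double bonds have simply changed places. The product is again a diene, with the pyridine ring still on C6 and a vinyl group, made of C8 and C1, on C4. In the product, C5 and C8 stand on the same side of the double bond between C4 and C6. The ring itself is drawn alike on both sides and carries no labelled atom. How high is the climb for H1 on its way from C1 to C5?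

No structure was relaxed in a solvent: each number there rests on single points at the gas-phase geometries and is set against the gas phase; energies are electronic, at B3LYP-D3(BJ)/def2-SVP, the barrier counted from the minimum at the reactant end of the path; 0.5 kcal/mol or less counts as about the same. The calculation gives this hydrogen transfer a barrier of 32.4 kcal/mol in the gas phase. With the conductor-like model, acetonitrile lowers the barrier by 0.3 kcal/mol; toluene lowers it by 0.2 kcal/mol: both count as about the same as in the gas phase. With SMD, acetonitrile lowers the barrier by 0.5 kcal/mol; toluene lowers it by 0.2 kcal/mol: both count as about the same as in the gas phase. The conductor-like model and SMD lie within 0.5 kcal/mol of each other in the barrier, for each solvent. Charges are IAO charges. The named atoms are the five chain carbons C1, C8, C4, C6 and C5 and the hydrogen H1: H1-C1 breaks, H1-C5 forms, C1-C8 and C4-C6 rise to double bonds, and C8-C4 and C6-C5 drop to single bonds. At the transition state the named atoms bear about as much charge, signs aside, as at the reactant end of the path. Take 100 steps computed alike whose named atoms bear about as much charge, signs aside, at the transition state: acetonitrile in the conductor-like model lowers the barrier in 51 of them, leaves it about the same in 33 and raises it in 16; this step is among the 33 with about the same barrier; in SMD acetonitrile leaves this step's barrier about the same.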